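Which bonds have to be made and which broken in `CC(=O)c1ccc([N:1]([SiH3:3])[C:5](C)=[O:7])cc1>>CC(=O)c1ccc(/[N:1]=[C:5](\C)[O:7][SiH3:3])cc1`? The step drawn here, read from left to right, is a 1,3-shift of a silyl group from nitrogen to oxygen. You need one new bond, Si3-O7, and you lose one, Si3-N1. What is the molecule on the left? It is an amide with three partners on N1: the silyl group through Si3, the carbonyl carbon C5 and a benzene ring. Si3 carries three hydrogens. C5 carries a methyl group and is double-bonded to O7, and the ring has an acetyl group para to N1. Where do you find the two sites of the silyl group? Both N1 and O7 are bonded to C5, and that carbon stands between them. Now take the molecule on the right, a silyl imidate. Si3 passes from N1 to O7, which now has two partners, C5 and Si3. N1 has two partners as well, the ring and C5. What has become of the bonds at C5? As drawn, N1-C5 rises to a double bond, and C5-O7 drops to a single bond. The methyl group on C5 gives that carbon its third partner. Both levels are run on one set of geometries, from B3LYP-D3(BJ)/def2-SVP; reaction energies are differences between the reactant and the product, each at its lowest located minimum; the comparison is of electronic energies in the gas phase. For this step the calculation gives a reaction energy of -0.4 kcal/mol at B3LYP/def2-SVP and of 1.7 kcal/mol at B3LYP-D3(BJ)/def2-SVP, a shift of +2.1 kcal/mol; the two levels give the reaction energy opposite signs. Over 198 counted steps of this class, the same change of level shifts the reaction energy by +1.9 kcal/mol in the median, by +1.0 kcal/mol to +3.6 kcal/mol in eight of ten; this step is among those counted and lies inside that span. As to a further step of the class, the class's rule gives that step's reaction energy at B3LYP-D3(BJ)/def2-SVP as the one at B3LYP/def2-SVP plus 1.9 kcal/mol, with a margin of 1.7 kcal/mol, that span's farthest reach from its median; that margin is on the change of level alone. This step by the rule: -0.4 kcal/mol plus 1.9 kcal/mol comes to 1.5 kcal/mol; the value computed at B3LYP-D3(BJ)/def2-SVP is 1.7 kcal/mol; the difference, 0.2 kcal/mol, is inside the margin.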